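I start with the ring of atoms in which the bonds change, and for that I need the step drawn out: `FC(F)(F)[C:9]([O:7][C@@H:2](C1CCCC1)[CH:8]=[CH2:5])=[NH:3]>>FC(F)(F)[C:9](=[O:7])[NH:3][CH2:5]/[CH:8]=[CH:2]\C1CCCC1`. At the saddle point the reacting atoms form a ring of six: N3, C9, O7, C2, C8 and C5. That ring has the chair shape.

Now I read the two ends. In the reactant, C9 carries the trifluoromethyl group, has a double bond to N3 and a single bond to O7. O7 is bonded to C2. C2 carries the cyclopentyl group and is joined to C8. C8 has a double bond to the end carbon, C5.

In the product, N3 is bonded to C5. N3-C5 forms. O7-C2 breaks. C9-O7 rises to a double bond. N3-C9 drops to a single bond. C2-C8 rises to a double bond. C8-C5 drops to a single bond. That settles the bookkeeping.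

As drawn, from left to right, this step is a [3,3]-sigmatropic rearrangement of an allylic imidate to an amide (the Overman type).

Two questions are open. How high is the saddle point above the reactant? Where does the product end up?

The saddle point and the minima on both sides were optimised at B3LYP-D3(BJ)/def2-SVP. The level is B3LYP-D3(BJ)/def2-SVP in the gas phase, the energies are given in electronic energy and a barrier is counted from the reactant at its lowest located minimum, unless something else is named. The climb comes out as a 30.8 kcal/mol barrier at B3LYP-D3(BJ)/def2-SVP in the gas phase, in electronic energy, above the reactant at its lowest located minimum. For the whole step the calculation finds a reaction energy of -20.0 kcal/mol at B3LYP-D3(BJ)/def2-SVP in the gas phase, in electronic energy, between the reactant and the product, each at its lowest located minimum.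

Every other level here is a single point on those same structures. I take them one at a time, one basis set and then one functional. How high is the saddle point with the other basis set, and where is the product?

This single point has a 28.9 kcal/mol barrier at B3LYP-D3(BJ)/6-31G(d)//B3LYP-D3(BJ)/def2-SVP in the gas phase, in electronic energy, above the reactant at its lowest located minimum. Beside it stands a reaction energy of -18.9 kcal/mol at B3LYP-D3(BJ)/6-31G(d)//B3LYP-D3(BJ)/def2-SVP in the gas phase, in electronic energy, between the reactant and the product, each at its lowest located minimum. Going from B3LYP-D3(BJ)/def2-SVP to B3LYP-D3(BJ)/6-31G(d)//B3LYP-D3(BJ)/def2-SVP, in electronic energy in the gas phase, lowers the barrier, counted from the reactant at its lowest located minimum, by 1.9 kcal/mol.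

One level remains, with the other functional. What does it give for the same two quantities?

Here I find a 34.9 kcal/mol barrier at PBE0-D3(BJ)/def2-SVP//B3LYP-D3(BJ)/def2-SVP in the gas phase, in electronic energy, above the reactant at its lowest located minimum. The step as a whole comes to a reaction energy of -21.1 kcal/mol at PBE0-D3(BJ)/def2-SVP//B3LYP-D3(BJ)/def2-SVP in the gas phase, in electronic energy, between the reactant and the product, each at its lowest located minimum. Going from B3LYP-D3(BJ)/def2-SVP to PBE0-D3(BJ)/def2-SVP//B3LYP-D3(BJ)/def2-SVP, in electronic energy in the gas phase, raises the barrier, counted from the reactant at its lowest located minimum, by 4.1 kcal/mol.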